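`C[CH2:2][C:1](=O)[N-:8][Cl:9]`

What is the barrier of the step below, given that one saddle point can carry several correct numbers? C1 is a carbonyl carbon that carries an ethyl group, attached through C2, and the nitrogen N8 with its formal negative charge. N8 also bears the chlorine Cl9. The reaction as drawn is `C[CH2:2][C:1](=O)[N-:8][Cl:9]>>C[CH2:2][N:8]=[C:1]=O.[Cl-:9]`. C2-N8 forms, and C2-C1 and N8-Cl9 break. C1-N8 rises to a double bond. The ethyl group therefore moves from C1 to N8. The step drawn here, read from left to right, is a Hofmann rearrangement of an N-haloamide anion to an isocyanate and a halide ion.

How high is the saddle point above the reactant? What happens to that number as one kind of energy gives way to the next, and from where is it counted? What follows is electronic energy at ωB97M-V/def2-TZVP on geometries from B3LYP-D3(BJ)/ma-def2-SVP (with p functions on hydrogen) in a conductor-like polarizable continuum model of water wherever nothing else is named, with each barrier counted from the reactant at its lowest located minimum; the geometries were optimised in that medium too.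

For the bare electronic energy, the calculation finds a barrier of 20.7 kcal/mol in electronic energy above the reactant at its lowest located minimum at ωB97M-V/def2-TZVP//B3LYP-D3(BJ)/ma-def2-SVP (with p functions on hydrogen) in a conductor-like polarizable continuum model of water. With zero-point energy included, the step has a barrier of 18.9 kcal/mol in electronic energy with zero-point energy above the reactant at its lowest located minimum at ωB97M-V/def2-TZVP//B3LYP-D3(BJ)/ma-def2-SVP (with p functions on hydrogen) in a conductor-like polarizable continuum model of water. Next comes a barrier of 19.2 kcal/mol in enthalpy above the reactant at its lowest located minimum at ωB97M-V/def2-TZVP//B3LYP-D3(BJ)/ma-def2-SVP (with p functions on hydrogen) in a conductor-like polarizable continuum model of water. The harmonic treatment then gives a barrier of 18.3 kcal/mol in free energy (harmonic, 1 atm) above the reactant at its lowest located minimum at ωB97M-V/def2-TZVP//B3LYP-D3(BJ)/ma-def2-SVP (with p functions on hydrogen) in a conductor-like polarizable continuum model of water. Taken as a shift, going from electronic energy to free energy (harmonic, 1 atm) at B3LYP-D3(BJ)/ma-def2-SVP (with p functions on hydrogen) in a conductor-like polarizable continuum model of water lowers the barrier, counted from the reactant at its lowest located minimum, by 2.4 kcal/mol.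

The treatment of low modes after Grimme gives each vibration an entropy between that of a harmonic oscillator and that of a free rotor, closer to the rotor the softer the vibration, while zero-point energy and enthalpy stay harmonic. With this treatment the step has a barrier of 18.3 kcal/mol in free energy (low modes after Grimme, 1 atm) above the reactant at its lowest located minimum at ωB97M-V/def2-TZVP//B3LYP-D3(BJ)/ma-def2-SVP (with p functions on hydrogen) in a conductor-like polarizable continuum model of water. A change of standard state brings a barrier of 18.3 kcal/mol in free energy (harmonic, 1 M) above the reactant at its lowest located minimum at ωB97M-V/def2-TZVP//B3LYP-D3(BJ)/ma-def2-SVP (with p functions on hydrogen) in a conductor-like polarizable continuum model of water. The same standard state with low modes after Grimme brings a barrier of 18.3 kcal/mol in free energy (low modes after Grimme, 1 M) above the reactant at its lowest located minimum at ωB97M-V/def2-TZVP//B3LYP-D3(BJ)/ma-def2-SVP (with p functions on hydrogen) in a conductor-like polarizable continuum model of water.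

From where is the barrier counted? The left side of the arrow holds one species, so there is no pair of partners to separate. The path has its own end point as well, and the count from there comes to a barrier of 20.7 kcal/mol in electronic energy above the minimum at the reactant end of the path at ωB97M-V/def2-TZVP//B3LYP-D3(BJ)/ma-def2-SVP (with p functions on hydrogen) in a conductor-like polarizable continuum model of water.

Where does the step lead? The step shows a reaction energy of -45.8 kcal/mol in electronic energy between the minima at the two ends of the path at B3LYP-D3(BJ)/ma-def2-SVP (with p functions on hydrogen) in a conductor-like polarizable continuum model of water. The path ends with a reaction energy of -38.3 kcal/mol in electronic energy between the minima at the two ends of the path at ωB97M-V/def2-TZVP//B3LYP-D3(BJ)/ma-def2-SVP (with p functions on hydrogen) in a conductor-like polarizable continuum model of water.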